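`C/[CH:8]=[N:1]\[NH:9][C:3](=O)C(N)=O`

A: On C8 sits a methyl group and a hydrogen, and C8 is double-bonded to N1. N1 is joined to N9, which carries a hydrogen and the acyl carbon C3. C3 bears its carbonyl oxygen and is joined to a second carbonyl, the terminal amide group. The step as drawn is `C/[CH:8]=[N:1]\[NH:9][C:3](=O)C(N)=O>>[H]/[N:9]=[N:1]/[CH:8](C)[C:3](=O)C(N)=O`.

B: What does the drawing say about the bonds?

A: C3-C8 forms and N9-C3 breaks. N9-N1 rises to a double bond and C8-N1 drops to a single bond. The acyl carbon C3 moves from N9 to C8, and the reacting atoms form a ring of four atoms at the transition state.

B: What would one expect from these structures alone?

A: The forecaster argued that the second carbonyl would make C3 a good migrating group. The forecaster reasoned that the reactant would lose its amide conjugation and its hydrazone conjugation at the same time. The forecaster thought a four-membered cyclic transition state would be costly. N9-C3 was expected to lengthen first, since that bond would have to weaken before C3 could lean toward C8. The forecaster judged that the transition state would be central, with both bonds partial. The forecaster concluded that the path would run in a single stage, with no intermediate on either side.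

B: Then to the calculation. On what terms do we read it?

A: The level is B3LYP-D3(BJ)/def2-SVP in the gas phase and the energies are given in electronic energy, unless something else is named; a barrier is counted from the minimum at the reactant end of the path. By bond order is meant the Wiberg bond order in the IAO basis, by charge the IAO charge.

B: Which bonds do we watch along the path?

A: At C3-C8 and N9-C3, 26% into the stretch of the path in which the bonds change, the electronic energy at B3LYP-D3(BJ)/def2-SVP in the gas phase stands at 57.6 kcal/mol above the minimum at the reactant end of the path; C3-C8 is 2.40 Å long (bond order 0.09), N9-C3 is 1.45 Å long (0.99).

B: How high is the top of the climb?

A: The calculation gives a barrier in electronic energy above the minimum at the reactant end of the path at B3LYP-D3(BJ)/def2-SVP in the gas phase that comes to 75.3 kcal/mol. Beside it stands a barrier in electronic energy above the minimum at the reactant end of the path at ωB97M-V/def2-TZVP//B3LYP-D3(BJ)/def2-SVP in the gas phase that comes to 76.9 kcal/mol. The blind forecast of 38.0 kcal/mol for the barrier in electronic energy above the minimum at the reactant end of the path at B3LYP-D3(BJ)/def2-SVP in the gas phase came out 37.3 kcal/mol too low.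

B: Where does the transition state lie?

A: The transition state lies at 47% of the stretch of the path in which the bonds change. The blind forecast that the transition state would be central holds: judged by how far the bond changes have come, the transition state is central.

B: Do C3-C8 and N9-C3 change together or one after the other?

A: C3-C8 is half changed at 49% of the stretch of the path in which the bonds change, and N9-C3 is half changed at 57% of that stretch. The blind forecast that N9-C3 would change before C3-C8 along the path has the numbers leaning against it: they put C3-C8 ahead, though not by enough on every measure for a firm call.

B: And how many stages does the path have?

A: The forecast that the path would run in one stage holds: the path has a single stage.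

B: What do the same two bonds look like on the far side of the saddle point?

A: Once more at C3-C8 and N9-C3, 99% into the stretch of the path in which the bonds change, the electronic energy at B3LYP-D3(BJ)/def2-SVP in the gas phase stands at 39.4 kcal/mol above the minimum at the reactant end of the path; C3-C8 is 1.56 Å long (bond order 0.91), N9-C3 is 2.18 Å long (0.11). At 99% of that stretch the path is not yet at its end: the energy there lies 13.7 kcal/mol above the minimum at the product end of the path. The step carries a 25.7 kcal/mol reaction energy in electronic energy between the minima at the two ends of the path at B3LYP-D3(BJ)/def2-SVP in the gas phase.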